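`CC(C)/[CH:8]=[S+:1]/[O-:5].O=C(C(F)(F)F)[CH:6]=[CH2:7]`

An isopropyl group sits on C8 of the sulfine `CC(C)/[CH:8]=[S+:1]/[O-:5]`, where S1 stands between C8 and O5, with a formal plus charge on S1 and a formal minus charge on O5. In the alkene `[CH2:7]=[CH:6]C(=O)C(F)(F)F`, a trifluoroacetyl group sits on C6, and its neighbour C7 is a bare methylene end. The whole step as drawn reads `CC(C)/[CH:8]=[S+:1]/[O-:5].O=C(C(F)(F)F)[CH:6]=[CH2:7]>>CC(C)[C@@H:8]1[S:1][O:5][C@@H:6](C(=O)C(F)(F)F)[CH2:7]1`.

As drawn, from left to right, this step is a 1,3-dipolar cycloaddition of a sulfine (a thiocarbonyl oxide) to an alkene.

Two bonds form, C8-C7 and O5-C6. C8-S1 drops to a single bond, and C7-C6 drops to a single bond as well. The product is a five-membered ring of C8, S1, O5, C6 and C7, with the isopropyl group on C8 and the trifluoroacetyl group on C6.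

From the structures one would expect C8 to be the nucleophilic end of the dipole and C7 to be the electrophilic end of the alkene. The forecaster reasoned that the trifluoroacetyl group made the alkene strongly electron-poor. It expected a small gap between the filled orbital of the dipole and the empty orbital of the alkene, and it reasoned that this gap would set the height of the climb. For the end of the step, the forecaster reasoned that two pi bonds would be traded for a new carbon-carbon and a new carbon-oxygen single bond. One of the lost pi bonds should be a weak carbon-sulfur one. The sulfine should also lose its charge separation. The forecaster expected a clearly downhill step.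

What follows is electronic energy at ωB97M-V/def2-TZVP on geometries from B3LYP-D3(BJ)/def2-SVP in the gas phase wherever nothing else is named, with each barrier counted from the separated molecules. The calculation finds a barrier in electronic energy above the separated molecules at ωB97M-V/def2-TZVP//B3LYP-D3(BJ)/def2-SVP in the gas phase that comes to 15.0 kcal/mol. The blind forecast of 12.0 kcal/mol for the barrier in electronic energy above the separated molecules at ωB97M-V/def2-TZVP//B3LYP-D3(BJ)/def2-SVP in the gas phase came out 3.0 kcal/mol too low.

That figure is the bare one, and other kinds of energy stand beside it. First comes a barrier in electronic energy with zero-point energy above the separated molecules at ωB97M-V/def2-TZVP//B3LYP-D3(BJ)/def2-SVP in the gas phase that comes to 16.5 kcal/mol. The enthalpy of activation is the heat that must go in, at constant pressure, to bring the starting molecules up to the saddle point. For this step the figure is a barrier in enthalpy above the separated molecules at ωB97M-V/def2-TZVP//B3LYP-D3(BJ)/def2-SVP in the gas phase that comes to 15.9 kcal/mol. Next stands a barrier in free energy (harmonic, 1 atm) above the separated molecules at ωB97M-V/def2-TZVP//B3LYP-D3(BJ)/def2-SVP in the gas phase that comes to 29.5 kcal/mol. Treating the low modes differently gives a barrier in free energy (low modes after Grimme, 1 atm) above the separated molecules at ωB97M-V/def2-TZVP//B3LYP-D3(BJ)/def2-SVP in the gas phase that comes to 30.6 kcal/mol. Changing the standard state yields a barrier in free energy (harmonic, 1 M) above the separated molecules at ωB97M-V/def2-TZVP//B3LYP-D3(BJ)/def2-SVP in the gas phase that comes to 27.6 kcal/mol. With both choices made, we arrive at a barrier in free energy (low modes after Grimme, 1 M) above the separated molecules at ωB97M-V/def2-TZVP//B3LYP-D3(BJ)/def2-SVP in the gas phase that comes to 28.7 kcal/mol.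

The count can start from a second place as well. The saddle point then stands at a barrier in electronic energy above the complex of the two partners at ωB97M-V/def2-TZVP//B3LYP-D3(BJ)/def2-SVP in the gas phase that comes to 20.9 kcal/mol. The same zero also offers a barrier in free energy (low modes after Grimme, 1 M) above the complex of the two partners at ωB97M-V/def2-TZVP//B3LYP-D3(BJ)/def2-SVP in the gas phase that comes to 22.5 kcal/mol. Counted from the complex of the two partners the barrier in electronic energy at B3LYP-D3(BJ)/def2-SVP in the gas phase is 10.5 kcal/mol higher than counted from the separated molecules. The depth of the complex is no sharp number here: in a double-zeta basis close partners borrow each other's basis functions, and that lowers both the complex and the transition state by a few kcal/mol against the separated molecules.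

Now for where the step leads. The blind forecast of -30.0 kcal/mol for the reaction energy in electronic energy between the separate, relaxed molecules of the two sides at ωB97M-V/def2-TZVP//B3LYP-D3(BJ)/def2-SVP in the gas phase came out 3.9 kcal/mol too high. The step shows a reaction energy of -33.9 kcal/mol in electronic energy between the separate, relaxed molecules of the two sides at ωB97M-V/def2-TZVP//B3LYP-D3(BJ)/def2-SVP in the gas phase. The path has a reaction energy of -28.0 kcal/mol in electronic energy between the minima at the two ends of the path at ωB97M-V/def2-TZVP//B3LYP-D3(BJ)/def2-SVP in the gas phase. The geometry method gives a reaction energy of -32.8 kcal/mol in electronic energy between the minima at the two ends of the path at B3LYP-D3(BJ)/def2-SVP in the gas phase.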